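`C[Si:8](C)(C)[N:5](c1ccccc1)[CH:1]=[O:6]`

Three groups sit on the nitrogen N5 in the reaction as drawn, `C[Si:8](C)(C)[N:5](c1ccccc1)[CH:1]=[O:6]>>C[Si:8](C)(C)[O:6]/[CH:1]=[N:5]/c1ccccc1`: a trimethylsilyl group bound through Si8, a phenyl ring, and the formyl carbon C1. As drawn, from left to right, this step is a 1,3-shift of a silyl group from nitrogen to oxygen.

The reactant is a formamide in which N5 carries no hydrogen. C1 bears one hydrogen, a single bond to N5 and a double bond to O6, and O6 is bonded to C1 alone. Si8 bears three methyl groups in addition to its bond to N5. N5 and O6 are both attached to C1, so one carbon separates the atom that Si8 is bonded to in the reactant from the atom that it is bonded to in the product. The methyl groups on Si8, the phenyl ring on N5 and the hydrogen on C1 stay attached to the same atoms throughout the drawn change, and the product holds the same atoms as the reactant, so the two are isomers. Four bonds change. The Si8-N5 bond breaks and the Si8-O6 bond forms. The C1-O6 bond drops to a single bond, and the N5-C1 bond rises to a double bond. What is new in the product, `C[Si:8](C)(C)[O:6]/[CH:1]=[N:5]/c1ccccc1`, is the link from silicon to oxygen and the carbon-nitrogen double bond: O6 now bears Si8 and C1, and N5 now bears the phenyl ring and its double bond to C1.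

Barriers from the reactant at its lowest located minimum, in electronic energy, in the gas phase, on geometries optimised at B3LYP-D3(BJ)/def2-SVP. At M06-2X/def2-TZVP this step's barrier is 19.7 kcal/mol, at ωB97M-V/def2-TZVP 18.6 kcal/mol: a move by -1.1 kcal/mol. That move has a median of -1.3 kcal/mol in its class (92 steps computed alike) and runs from -1.7 kcal/mol to -0.8 kcal/mol in eight of ten: this step lies inside that span. What to allow for on a next step of this class computed alike: 0.5 kcal/mol around the barrier at M06-2X/def2-TZVP with the class's median added, as in eight of ten or more of these steps. For this step the sum is 18.4 kcal/mol and the barrier at ωB97M-V/def2-TZVP 18.6 kcal/mol: 0.2 kcal/mol apart, within the allowance; taken as it is, the barrier at M06-2X/def2-TZVP misses that at ωB97M-V/def2-TZVP by 1.1 kcal/mol; this step is itself among the 92 steps counted.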